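Groups on and next to the reacting atoms are the thing to read off first in `CC(C)C[C:3]([C-:7](C(F)(F)F)[N+:5](C)=[CH2:1])=[O:8]>>CC(C)C[C:3]1=[C:7](C(F)(F)F)[N:5](C)[CH2:1][O:8]1`. The step drawn here, read from left to right, is a ring closure of an acyl azomethine ylide to a 4-oxazoline. The left side is an open chain. C7 bears a formal negative charge and carries the trifluoromethyl group, and its two other neighbours are N5 and C3. N5 bears a formal positive charge and a methyl group, and it has a double bond to C1, a methylene end. C3 is a carbonyl carbon with a double bond to O8, and it carries an isobutyl group. Along the chain C1, N5, C7, C3, O8, the atoms C1 and O8 are the two termini, and they share no bond. The right side has no formal charges and holds one five-membered ring. One new bond stands on the product side, C1-O8, and no bond is gone. C3-O8 drops to a single bond. N5-C1 drops to a single bond. C7-C3 rises to a double bond. C1, drawn on the left as a methylene end on nitrogen, is on the right a methylene between N5 and O8. All energies are electronic energies in the gas phase; each reaction energy is taken between the reactant and the product, each at its lowest located minimum; one set of geometries, optimised at B3LYP-D3(BJ)/def2-SVP, serves both levels. The reaction energy of this step is -16.2 kcal/mol at M06-2X/def2-TZVP, -17.0 kcal/mol at ωB97M-V/def2-TZVP: a shift of -0.8 kcal/mol. Within the class, over 55 counted steps, shifts run from -1.5 kcal/mol to -0.7 kcal/mol in eight cases of ten, with a median of -1.2 kcal/mol; among those counted, this step lies inside that span. With a further step of this class in hand, its reaction energy at M06-2X/def2-TZVP less 1.2 kcal/mol stands for the one at ωB97M-V/def2-TZVP; 0.5 kcal/mol is the margin, that span's farthest reach from its median; the margin is on the shift between the two levels alone, not on how accurate either level is. Applied to this step, the rule turns -16.2 kcal/mol into -17.4 kcal/mol (less 1.2 kcal/mol); at ωB97M-V/def2-TZVP the calculation gives -17.0 kcal/mol, 0.4 kcal/mol away, inside the margin; the rule aside, 0.8 kcal/mol separates the value at M06-2X/def2-TZVP from the value at ωB97M-V/def2-TZVP.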